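The ring of atoms in which the bonds change has four members at the saddle point of `C#[CH:7].[H]/N=[CH:9]/[NH2:5]>>N=[CH2:9].C#[C:7][NH2:5]`: C7, H7, C9 and N5. This step is classed by the bonds that change in it: a carbon-hydrogen bond forms, a carbon-nitrogen bond forms, a carbon-hydrogen bond breaks and a carbon-nitrogen bond breaks; the other members are steps that start from two molecules, taken from a public data set and computed anew, that share this pattern. The class takes in which changing bonds share an atom and leaves out all else in a structure; in size the members go up to 9 non-hydrogen atoms.

One molecule is ethyne, `C#[CH:7]`: two carbon atoms joined by a triple bond, each carrying one hydrogen. C7 is one of these carbons, and H7 is the hydrogen on it. The other molecule is formamidine, `[H]/N=[CH:9]/[NH2:5]`, with a single carbon, C9. This carbon carries one hydrogen, a double bond to an imino nitrogen and a single bond to the amino nitrogen N5. N5 carries two hydrogens, and the imino nitrogen carries one. Both molecules are neutral as drawn.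

The bonds that break belong to different molecules. In ethyne, C7-H7 breaks; in formamidine, N5-C9 breaks. Each new bond joins an atom of one starting molecule to an atom of the other. C9-H7 forms in methanimine, `[CH2:9]=N`, where C9 now bears two hydrogens and the double bond to the imino nitrogen. N5-C7 forms in ethynamine, `C#[C:7][NH2:5]`, where C7 now bears the amino group and the triple bond.

In this class two molecules meet at the saddle point; level, geometries and harmonic frequencies: B3LYP-D3(BJ)/def2-SVP; ideal gases, 298.15 K, 1 atm each; barriers count from the separated molecules. Zero-point energy, thermal enthalpy and entropy all change on the way up; the first two changes, and minus the temperature times the third, make the electronic barrier a free energy of activation. For this step the calculation gives 85.0 kcal/mol in electronic energy and 93.3 kcal/mol in free energy: its correction is +8.3 kcal/mol. Taken alone the entropy term amounts to +10.7 kcal/mol; joining two freely moving molecules into one unit at the saddle point trades translation and rotation for vibration. 60 of this class's steps give a median correction of +11.3 kcal/mol; their middle four fifths span +8.1 kcal/mol to +12.3 kcal/mol; the step told here lies inside that range. With 11.3 kcal/mol added, the electronic barrier met the barrier in free energy within 3.2 kcal/mol in at least four of five counted steps; the same serves for a further step of the class. The rule's answer for this step is 96.3 kcal/mol, the calculated barrier 93.3 kcal/mol; they part by 3.0 kcal/mol: inside the margin.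

How often such an estimate holds was counted on some computed cases of the class; for further cases it may hold less often.

With the geometries unchanged, a better level, ωB97M-V/def2-TZVP, gives this step an electronic barrier of 94.2 kcal/mol.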